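Which groups sit on the reacting atoms of `CC(=O)c1ccc([Se@:6]([CH2:2][CH3:3])=[O:4])cc1>>[CH2:3]=[CH2:2].CC(=O)c1ccc([Se:6][OH:4])cc1`? Selenium, Se6, carries three groups as drawn: a doubly bonded oxygen, O4; an ethyl group, attached through its methylene carbon C2; and a benzene ring. The ring bears an acetyl group para to Se6, and no bond of that acetyl group changes. The structure is drawn with a defined configuration at Se6.

As drawn, from left to right, this step is a selenoxide syn elimination.

What does each atom of the ethyl group hold? C2 bears two hydrogens, and it is bonded to Se6 and C3. C3 is the methyl end of the group: it bears three hydrogens, one of them the named H3, and it has no bond to selenium. O4 carries no hydrogen in the reactant, and Se6 is its one neighbour.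

How are the oxygen and the hydrogen linked as drawn? The path from O4 to H3 runs along the bonds through Se6, C2 and C3.

Which bonds change? Two bonds break and one forms. The H3-C3 bond breaks, and the H3-O4 bond forms. The C2-Se6 bond breaks. The C3-C2 bond rises to a double bond, and the Se6-O4 bond drops to a single bond.

What is new on the right of the arrow? One molecule has become two: ethene, and the aryl selenium compound, where O4 stays on Se6 and is now a hydroxyl group. The acetyl group and the ring stand as they stood in the reactant.

Gas phase, electronic energies, barriers from the reactant at its lowest located minimum; the geometries come from B3LYP-D3(BJ)/def2-SVP.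

The barrier of this step: 18.6 kcal/mol at B3LYP-D3(BJ)/def2-SVP; 21.3 kcal/mol at B3LYP-D3(BJ)/def2-TZVP; the move, +2.7 kcal/mol.

Of its class 57 steps are computed alike: for them that move has a median of +2.6 kcal/mol, and eight of ten lie between +1.7 kcal/mol and +3.2 kcal/mol: this step lies inside that span.

For a next step of this class computed alike: add the class's median to the barrier at B3LYP-D3(BJ)/def2-SVP and allow for 0.9 kcal/mol: in eight of ten or more of these steps the sum lay that near the barrier at B3LYP-D3(BJ)/def2-TZVP.

This step's own sum, 21.2 kcal/mol, misses its barrier at B3LYP-D3(BJ)/def2-TZVP by 0.1 kcal/mol: within the allowance; taken as it is, the barrier at B3LYP-D3(BJ)/def2-SVP misses that at B3LYP-D3(BJ)/def2-TZVP by 2.7 kcal/mol; this step is itself among the 57 steps counted.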